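Which bonds change in the step `O[C:6](O)=[CH:4][C:1](=[O:8])[OH:5]>>O[C:6](O)([OH:5])[CH:4]=[C:1]=[O:8]`, and how far is its barrier corrected? In the reactant `[O:8]=[C:1]([OH:5])[CH:4]=[C:6](O)O`, C1 is the carbon of a carboxylic acid group, with O8 as its carbonyl oxygen and O5 as its hydroxyl oxygen, while C6 bears two further hydroxyl groups. Sorted by what happens to the bonds, this step stands with steps that start from one molecule, from two public data sets, recomputed at one level, in which likewise a carbon-oxygen bond forms, a carbon-oxygen bond breaks, a carbon-carbon single bond becomes a double bond and a carbon-carbon double bond becomes a single bond. The sorting looks at the changing bonds and at which of them share an atom, at nothing beyond in the molecule; the members hold up to 10 non-hydrogen atoms. C6 is one end of the carbon-carbon double bond; the other end is C4, which bears one hydrogen and is joined to C1 by a single bond. The oxygen O5 carries the hydrogen of the acid group and is bonded to C1, and C1 and C4 link it to C6 by a path of three bonds. Both structures are drawn neutral, and they are isomers. C6-O5 forms and O5-C1 breaks in the same step. At the saddle point the four atoms C6, C4, C1 and O5 form a ring, and O8 lies outside it. C6-C4 drops to a single bond and C4-C1 rises to a double bond. The product `[O:8]=[C:1]=[CH:4][C:6](O)(O)[OH:5]` is a ketene: C1 is now bonded to C4 and O8 alone, each by a double bond, and C6 bears three hydroxyl groups. The two barriers are taken from the minimum at the reactant end of the path; one level serves throughout, B3LYP-D3(BJ)/def2-SVP in the gas phase, for geometries and harmonic frequencies too; in this class one molecule passes through the saddle point. The zero-point energy is the vibrational energy left at absolute zero; the saddle point's share less the starting point's is added to the electronic barrier. The electronic barrier of this step, 47.2 kcal/mol, becomes 45.3 kcal/mol with zero-point energy: the correction amounts to -1.9 kcal/mol. 284 of this class's steps give a median correction of -2.5 kcal/mol; their middle four fifths span -3.2 kcal/mol to -1.6 kcal/mol; the step told here lies inside that range. For a further step of the class: its electronic barrier less 2.5 kcal/mol, margin 0.9 kcal/mol: enough in at least four of five counted steps. On this step the rule predicts 44.7 kcal/mol, the calculation finds 45.3 kcal/mol, 0.6 kcal/mol away, inside the margin.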